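Start with what sits on the reacting atoms in `CC[C:5]#[N+:3][CH2-:1].CO[C:8]#[C:6]C>>CC[C:5]1=[N:3][CH2:1][C:8](OC)=[C:6]1C`. In the first partner, C5 bears an ethyl group and N3 links it to C1, a bare methylene end. In the second, C8 bears a methoxy group and C6 bears a methyl group. C5-C6 forms and C1-C8 forms, so two new bonds join the partners. The product carries a five-membered ring.

The step drawn here, read from left to right, is a 1,3-dipolar cycloaddition of a nitrile ylide to an alkyne.

What should the climb cost? The forecaster reasoned that the dipole is reactive and needs little distortion to bend toward the alkyne. It expected this to keep the barrier down, and it expected the methoxy group on C8 to push the barrier up.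

What should the product be worth? The forecaster argued that two strong new bonds form at the expense of two pi bonds. It reasoned that one of these is the weak pi bond of the alkyne and the other the charge-separated pi system of the ylide. The forecaster concluded that the product should lie below the reactants.

How high is the climb? Unless something else is named, barriers are counted from the separated molecules and given in electronic energy, in the gas phase, at ωB97M-V/def2-TZVP//B3LYP-D3(BJ)/def2-SVP. The calculation places the saddle point at a barrier of 9.7 kcal/mol at ωB97M-V/def2-TZVP//B3LYP-D3(BJ)/def2-SVP in the gas phase, in electronic energy, above the separated molecules. The blind forecast of 12.0 kcal/mol for the barrier in electronic energy above the separated molecules at ωB97M-V/def2-TZVP//B3LYP-D3(BJ)/def2-SVP in the gas phase came out 2.3 kcal/mol too high.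

What becomes of that number when the kind of energy changes? Zero-point energy brings a barrier of 10.6 kcal/mol at ωB97M-V/def2-TZVP//B3LYP-D3(BJ)/def2-SVP in the gas phase, in electronic energy with zero-point energy, above the separated molecules. The enthalpy of activation is the difference in enthalpy between the saddle point and the starting molecules, which puts zero-point and thermal energy on top of the bare electronic energy. For this step the calculation has a barrier of 10.1 kcal/mol at ωB97M-V/def2-TZVP//B3LYP-D3(BJ)/def2-SVP in the gas phase, in enthalpy, above the separated molecules. Free energy comes next, with a barrier of 23.3 kcal/mol at ωB97M-V/def2-TZVP//B3LYP-D3(BJ)/def2-SVP in the gas phase, in free energy (harmonic, 1 atm), above the separated molecules. The treatment of the low modes brings a barrier of 23.6 kcal/mol at ωB97M-V/def2-TZVP//B3LYP-D3(BJ)/def2-SVP in the gas phase, in free energy (low modes after Grimme, 1 atm), above the separated molecules. A change of standard state gives a barrier of 21.4 kcal/mol at ωB97M-V/def2-TZVP//B3LYP-D3(BJ)/def2-SVP in the gas phase, in free energy (harmonic, 1 M), above the separated molecules. With both changes in place, the step stands at a barrier of 21.7 kcal/mol at ωB97M-V/def2-TZVP//B3LYP-D3(BJ)/def2-SVP in the gas phase, in free energy (low modes after Grimme, 1 M), above the separated molecules.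

What do other levels say on the same geometries? Keeping the structures of the saddle point and of the minima on both sides as B3LYP-D3(BJ)/def2-SVP gave them, the barrier in electronic energy above the separated molecules in the gas phase is 7.6 kcal/mol at B3LYP-D3(BJ)/def2-SVP, 10.5 kcal/mol at ωB97X-D/6-311+G(d,p), 10.0 kcal/mol at ωB97X-D/def2-SVP, 11.6 kcal/mol at ωB97X-D/def2-TZVP and 9.7 kcal/mol at ωB97M-V/def2-TZVP. Set against the geometry's own level, from B3LYP-D3(BJ)/def2-SVP to ωB97X-D/def2-SVP//B3LYP-D3(BJ)/def2-SVP the barrier, counted from the separated molecules, rises by 2.4 kcal/mol; both barriers are in electronic energy in the gas phase. The next comparison runs the same way: from B3LYP-D3(BJ)/def2-SVP to ωB97X-D/6-311+G(d,p)//B3LYP-D3(BJ)/def2-SVP the barrier, counted from the separated molecules, rises by 2.9 kcal/mol; both barriers are in electronic energy in the gas phase. The third comparison completes the set: from B3LYP-D3(BJ)/def2-SVP to ωB97X-D/def2-TZVP//B3LYP-D3(BJ)/def2-SVP the barrier, counted from the separated molecules, rises by 4.0 kcal/mol; both barriers are in electronic energy in the gas phase.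

Where does the step lead? The path ends at a -100.2 kcal/mol reaction energy at ωB97M-V/def2-TZVP//B3LYP-D3(BJ)/def2-SVP in the gas phase, in electronic energy, between the minima at the two ends of the path. The two sides also show a -105.1 kcal/mol reaction energy at ωB97M-V/def2-TZVP//B3LYP-D3(BJ)/def2-SVP in the gas phase, in electronic energy, between the separate, relaxed molecules of the two sides. The blind forecast of -72.0 kcal/mol for the reaction energy in electronic energy between the separate, relaxed molecules of the two sides at ωB97M-V/def2-TZVP//B3LYP-D3(BJ)/def2-SVP in the gas phase came out 33.1 kcal/mol too high.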